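What happens to this loss of nitrogen when a methyl group on the ring is swapped for a trifluoroacetyl group?

The single change sits on one ring carbon, which carries a methyl group in the methyl member and a trifluoroacetyl group in the trifluoroacetyl member. Here is the trifluoroacetyl member, with labels on the reacting atoms: `C[C@@:2]12C[C@H](C(=O)C(F)(F)F)[C@@H:4]([CH:1]=[N:3]1)[N:9]=[N:5]2>>C[C:2]1=[N:3][CH:1]=[CH:4][C@@H](C(=O)C(F)(F)F)C1.[N:9]#[N:5]`. The methyl member, labelled the same way, is `C[C@H]1C[C@:2]2(C)[N:3]=[CH:1][C@H:4]1[N:9]=[N:5]2>>C[C@H]1C[C:2](C)=[N:3][CH:1]=[CH:4]1.[N:9]#[N:5]`.

Let us read the drawing. C2 bears a methyl group of its own in both members and is bonded to N3 and N5, while C4 is bonded to C1 and N9. Two bonds break, C2-N5 and N9-C4, and N5 and N9 end up as `N#N`. C2-N3 rises to a double bond, C4-C1 rises to a double bond, and C1-N3 drops to a single bond. The ring that remains in `CC1=NC=C[C@@H](C(=O)C(F)(F)F)C1` has six atoms.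

Now find the changed group. Its ring carbon is bonded directly to C4 and keeps all its own bonds, and a ring methylene separates that carbon from C2. The change therefore sits next to a reacting atom. Two questions arise. Does the barrier shift, and in which direction? Does N9-C4, the breaking bond nearest the group, look different from C2-N5 at the transition state?

Take the barrier to begin with. What follows is electronic energy at ωB97M-V/def2-TZVP on geometries from B3LYP-D3(BJ)/def2-SVP in the gas phase wherever nothing else is named, with each barrier counted from the reactant at its lowest located minimum. From the methyl member to the trifluoroacetyl member the barrier in electronic energy above the reactant at its lowest located minimum at ωB97M-V/def2-TZVP//B3LYP-D3(BJ)/def2-SVP in the gas phase goes down by 1.1 kcal/mol, from 11.2 kcal/mol to 10.1 kcal/mol.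

Now for the transition states. The group stands beside C4, and the bond to ask about is N9-C4, then C2-N5 at the other end of the nitrogen bridge. How long are the two? In the optimised structures, C2-N5 at the transition state of the trifluoroacetyl member, 1.79 Å, is shorter than N9-C4, 1.84 Å. For the other member, C2-N5 at the transition state of the methyl member, 1.82 Å, and N9-C4, 1.83 Å, are about the same.

How far has each bond come? Bond orders are Wiberg bond orders in the IAO basis, at B3LYP-D3(BJ)/def2-SVP. Setting the pair side by side, the two members are about the same in the C2-N5 distance, the N9-C4 distance, the share of its change in bond order that C2-N5 has made and the share of its change in bond order that N9-C4 has made, all at the transition state. Within each member, at the transition state of the trifluoroacetyl member, N9-C4 and C2-N5 are about equally far along, and at the transition state of the methyl member, C2-N5 and N9-C4 are about equally far along.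

Where does the saddle point stand on the path? The transition state is early in both members.

And where does the step end? The reaction energy in electronic energy between the separate, relaxed molecules of the two sides at ωB97M-V/def2-TZVP//B3LYP-D3(BJ)/def2-SVP in the gas phase for the trifluoroacetyl member, -37.4 kcal/mol, is lower than that for the methyl member, -34.8 kcal/mol.

Finally, return to the barriers on the level of the geometries. There, the barrier in electronic energy above the reactant at its lowest located minimum at B3LYP-D3(BJ)/def2-SVP in the gas phase for the methyl member, 7.5 kcal/mol, and that for the trifluoroacetyl member, 6.7 kcal/mol, are about the same.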